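In the step `c1ccc([CH:8]=[N+:4]=[N-:6])cc1.NC(=O)[CH:5]=[CH2:1]>>NC(=O)[C@@H:5]1[N:6]=[N:4][C@H:8](c2ccccc2)[CH2:1]1`, which bonds are made, which are lost, and how does the step stand in its class?

The bonds to be made are C8-C1 and N6-C5, and no bond breaks outright. The step drawn here, read from left to right, is a 1,3-dipolar cycloaddition of a diazo compound to an alkene. On the left stand two molecules. Phenyldiazomethane carries a phenyl ring and one hydrogen on C8; C8 is bonded to N4, and N4 to the terminal N6, with a formal positive charge drawn on N4 and a formal negative charge on N6. Its partner is acrylamide, whose double bond joins the methylene end C1 to C5, and C5 bears one hydrogen and the amide group. On the right stands one molecule with no formal charges: a five-membered ring of three carbons and two neighbouring nitrogens, which share a double bond. The new bond C8-C1 joins the diazo carbon to the methylene end, and the new bond N6-C5 joins the terminal nitrogen to the carbon bearing the amide group. C8-N4 drops to a single bond, and C1-C5 drops to a single bond. In the product, C5 and C8 are stereocentres, each drawn with a defined configuration.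

Both levels are run on one set of geometries, from B3LYP-D3(BJ)/def2-SVP; electronic energies in the gas phase are used throughout; reaction energies are differences between the separate, relaxed molecules of the two sides. This step's reaction energy reads -32.2 kcal/mol at B3LYP-D3(BJ)/def2-SVP and -27.2 kcal/mol at B3LYP-D3(BJ)/def2-TZVP; the shift is +5.0 kcal/mol. Among the 719 steps counted for this class, the median shift is +4.7 kcal/mol, with eight of ten between +3.8 kcal/mol and +6.3 kcal/mol; this step is among those counted and lies inside that span. For a further step in this class, the reaction energy at B3LYP-D3(BJ)/def2-TZVP is estimated as the one at B3LYP-D3(BJ)/def2-SVP plus 4.7 kcal/mol, allowing 1.6 kcal/mol, as far as that span reaches from the median; such a margin covers the move from one level to the other and says nothing of the error left at the second. For this step the rule yields -32.2 kcal/mol plus 4.7 kcal/mol, that is -27.5 kcal/mol; the calculation at B3LYP-D3(BJ)/def2-TZVP has -27.2 kcal/mol, a gap of 0.3 kcal/mol, inside the margin. With the geometries unchanged, a better level, ωB97M-V/def2-TZVP, gives this step a reaction energy of -38.1 kcal/mol.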